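Which bonds have to be made and broken in `N#CC1=CC(=O)[CH:1]=[CH:8]C1=O.FC(F)(F)[C:7](=[O:10])[O:6][OH:3]>>N#CC1=CC(=O)[C@H:1]2[C@@H:8](C1=O)[O:3]2.FC(F)(F)[C:7]([OH:10])=[O:6]`, and what does the step come to in energy?

As drawn, from left to right, this step is an epoxidation of an alkene by a peracid (the Prilezhaev reaction).

Three bonds are new on the product side: C1-O3, C8-O3 and H3-O10. Two are gone: O3-H3 and O3-O6. Now the molecules that carry them. Left of the arrow stand two partners. One is a cyano-substituted para-benzoquinone, a six-membered carbon ring with two ketone carbonyl groups facing each other across it and two carbon-carbon double bonds. The double bond between C1 and C8 is the one that reacts. The other partner is trifluoroperacetic acid, whose peroxy chain runs from C7 through O6 to O3, with H3 on O3 and with O10 as the carbonyl oxygen on C7. Right of the arrow stand an epoxide and trifluoroacetic acid. The epoxide has a three-membered ring, holding one oxygen, fused to the six-membered ring of the quinone. O3 is that oxygen, bridging C1 and C8, and C1-C8 drops to a single bond. In the acid, the former H3 stands on O10: C7-O10 drops to a single bond and O6-C7 rises to a double bond. C1 and C8 each bear one hydrogen and stand next to a ring carbonyl carbon. The cyano group stands on the ring carbon two bonds along from C8. In the drawn epoxide, C1 and C8 are both stereocentres.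

The geometries, the harmonic frequencies and the energies all come from one level, B3LYP-D3(BJ)/def2-SVP in the gas phase; the two reaction energies told here are taken between the separate, relaxed molecules of the two sides, as the product side's energy less the reactant side's; the class is one in which two molecules become two others. This step has an electronic reaction energy of -43.4 kcal/mol; with zero-point energy it stands at -42.6 kcal/mol: a correction of +0.8 kcal/mol. Zero-point energy is what vibrations hold even at absolute zero: the correction is the product side's zero-point energy less the reactant side's. Over 2,071 computed steps of every class in which two molecules become two others (up to 23 non-hydrogen atoms), the middle one of the corrections is +1.2 kcal/mol; four in five stay between -0.2 kcal/mol and +1.8 kcal/mol; so a step of no known class is estimated by its electronic reaction energy plus 1.2 kcal/mol, with 1.4 kcal/mol as the margin. A step run backwards has the opposite correction, though, so that estimate holds only for steps like those counted. Narrowed to this class (503 counted steps) the median correction is +1.4 kcal/mol and four in five fall between +1.0 kcal/mol and +1.7 kcal/mol; this step lies under that range. The finer rule puts the reaction energy with zero-point energy of a further step of the class at its electronic reaction energy plus 1.4 kcal/mol, margin 0.4 kcal/mol, as far as that range reaches from the median; the two margins come from how far the corrections scatter; the error of the level itself is in neither. This step by the coarser rule: -42.2 kcal/mol, against -42.6 kcal/mol from the calculation, a gap of 0.4 kcal/mol, inside that rule's margin of 1.4 kcal/mol. The class's rule on this step: -43.4 kcal/mol plus 1.4 kcal/mol gives -42.0 kcal/mol, 0.6 kcal/mol from the computed -42.6 kcal/mol, outside the class's margin of 0.4 kcal/mol; here the coarser rule comes nearer.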